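The forecaster thought at once of the charge-separated nitrogen-oxygen unit on seeing the structures. The step as drawn is `[O-][S@@+](C[C@@H]1[C@H](O)[C@H](O)[C@@H](CO)[N@@+:2]1([CH2:4][CH:8]=[CH2:5])[O-:3])c1ccccc1>>[O-][S@@+](C[C@@H]1[C@H](O)[C@H](O)[C@@H](CO)[N:2]1[O:3][CH2:5][CH:8]=[CH2:4])c1ccccc1`.

As drawn, the step is a [2,3]-sigmatropic shift of an N-allyl amine oxide.

What changes between the two drawings? In the reactant, N2 bears a formal positive charge and O3 a formal negative one, and the allyl group is bonded to N2 through C4. In the product, O3 is bonded to both N2 and C5, and both formal charges are gone. C4-N2 breaks and C5-O3 forms. C5-C8 becomes a single bond, and C8-C4 becomes a double bond.

What should the saddle point look like? The forecaster reasoned that neutralizing the charged unit would give a strong driving force, so the transition state should be early. The forecaster thought that the positive nitrogen and the allylic carbon would make C4-N2 weak, so it should need only moderate stretching. The new bond C5-O3 was expected to remain long at the saddle point and to exceed C4-N2 in length.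

How high should the barrier be? The forecaster reasoned that the gas phase would leave the charged reactant without stabilization, and that this would lower the barrier. The forecaster argued that the ring hydroxyl groups and the hydroxymethyl group could bind O3 through weak contacts (a mistake for the ring hydroxyls, which lie on the opposite face of the ring from O3), and that O3 would give up some of this in turning toward C5. That loss should raise the barrier. The forecaster reasoned that these effects would have to be weighed against each other to reach a single figure.

Now the energies.

The energies and geometries were obtained with OrbMol v2, a neural network potential.

Barriers start from the starting minimum, as gas-phase electronic energy.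

The step has a reaction energy of -10.4 kcal/mol, from the first minimum to the last. The calculation returns a barrier of 25.3 kcal/mol for this step. The blind guess of 20.0 kcal/mol for the barrier lies 5.3 kcal/mol under the calculated value. The path was traced from one initial conformer.

How far have the bonds changed at the saddle point? Wiberg bond orders were taken from GFN2-xTB. The two bonds drawn as changing show a bond order of 0.41 for C5-O3 at the transition state and a bond order of 0.36 for C4-N2. Within the allyl unit, the saddle point has a bond order of 1.47 for C8-C4 and a bond order of 1.44 for C5-C8.

What are the lengths of the two bonds? For the breaking bond, the optimised reactant has C4-N2 at 1.50 Å at the path's reactant end. The saddle point has a C4-N2 length of 2.00 Å at the saddle. The guess of 1.98 Å for C4-N2 is 0.02 Å shorter than the calculated value.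

For the new bond, the product has C5-O3 measuring 1.43 Å in the path's last minimum, and the saddle point has a C5-O3 separation of 1.97 Å in the transition state. The forecast of 2.15 Å for C5-O3 is 0.18 Å longer than the calculated value. The potential approximates ωB97M-V/def2-TZVPD. The energy of the saddle point was lowered by three tenths of a kcal/mol, a correction fitted to DFT on steps of this kind. A hydrogen bond that is not drawn joins a hydroxyl hydrogen to O3 at the start and at the saddle point.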